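Which bonds have to be made and broken in `COc1ccccc1[C:5]1([C:7](=O)[N:6]=[N+:4]=[N-:8])CCC1>>COc1ccccc1[C:5]1([N:6]=[C:7]=O)CCC1.[N:4]#[N:8]`, and what stands at the reacting atoms on each side?

The step drawn here, read from left to right, is a Curtius rearrangement.

One bond has to be made, C5-N6, and two have to be broken, C5-C7 and N6-N4. On the left stands a single molecule, the acyl azide `COc1ccccc1[C:5]1([C:7](=O)[N:6]=[N+:4]=[N-:8])CCC1`. Its azide chain consists of N6, N4 and N8, with N6 bonded to the carbonyl carbon C7 and to N4. The drawing places a positive formal charge on N4 and a negative formal charge on N8.

The carbon skeleton of this molecule contains a cyclobutane ring and a benzene ring. C5 belongs to the cyclobutane ring and is also bonded to the benzene ring, whose neighbouring position carries a methoxy group. C5 has no hydrogen on either side of the step: on the left it is bonded to four carbons, one of them C7, and on the right to three carbons and N6.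

On the right stand two molecules, each without formal charges. The isocyanate `COc1ccccc1[C:5]1([N:6]=[C:7]=O)CCC1` contains C5, N6 and C7, and C7 is now bonded to N6 but has lost its bond to C5. C7-N6 rises to a double bond. Dinitrogen `[N:4]#[N:8]` consists of N4 and N8, and N4-N8 rises from a double to a triple bond.

In this class one molecule becomes two; everything here is at B3LYP-D3(BJ)/def2-SVP in the gas phase, the geometries and harmonic frequencies too; for both reaction energies the reactant side's energy is taken off the product side's: a difference between the separate, relaxed molecules of the two sides; each species counts as an ideal gas at 1 atm, 298.15 K. This step's reaction energy is -44.6 kcal/mol in electronic energy and -56.9 kcal/mol in free energy: a correction of -12.3 kcal/mol. One molecule ends as two, so vibration has turned into free motion: the entropy term alone comes to -10.6 kcal/mol; zero-point energy and thermal enthalpy make up the other -1.7 kcal/mol of the correction. Across all classes, over 8,144 computed steps in which one molecule becomes two (none larger than 24 non-hydrogen atoms), the correction has a median of -15.1 kcal/mol, and four in five lie between -17.1 kcal/mol and -13.3 kcal/mol; for a step whose class is not counted, that gives: electronic reaction energy less 15.1 kcal/mol, margin 2.0 kcal/mol. That margin comes from the steps counted, most of which lose a small molecule, and does not hold for every class: many steps that split a molecule take off about 18 kcal/mol. Set apart as this class, 224 counted steps show a median correction of -12.7 kcal/mol, with -13.3 kcal/mol to -12.0 kcal/mol for four in five; the step told here stands inside that range. The reaction energy in free energy of a further step of this class is estimated by its electronic reaction energy less 12.7 kcal/mol, the margin being 0.7 kcal/mol (how far that range reaches from its median); it is the correction's spread that the margin measures: how accurate the reaction energy is at this level is another matter. This step by the coarser rule: -59.7 kcal/mol, against -56.9 kcal/mol from the calculation, a gap of 2.8 kcal/mol, outside that rule's margin of 2.0 kcal/mol. The class's rule on this step: -44.6 kcal/mol less 12.7 kcal/mol gives -57.3 kcal/mol, 0.4 kcal/mol from the computed -56.9 kcal/mol, inside the class's margin of 0.7 kcal/mol; here the class's rule comes nearer. This step's electronic reaction energy is better taken from ωB97M-V/def2-TZVP, which on the same geometries gives -54.2 kcal/mol.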